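`O=c1o[cH:3][c:4](-c2ccccc2)[cH:9][cH:7]1.Br[C:8]#[CH:1]>>O=C1O[C@@H:3]2[C:4](c3ccccc3)=[CH:9][C@H:7]1[C:8](Br)=[CH:1]2`

`O=c1o[cH:3][c:4](-c2ccccc2)[cH:9][cH:7]1.[CH:8]#[CH:1]>>O=C1O[C@H:3]2[C:4](c3ccccc3)=[CH:9][C@@H:7]1[CH:8]=[CH:1]2`

Each of the two reactions drawn here, read from left to right, is a Diels-Alder reaction of a 2-pyrone with an alkyne.

The two reactions differ at a single atom of the alkyne: C8 carries a bromine atom in the bromo member and a hydrogen atom in the hydrogen member. The alkyne of the bromo member is bromoacetylene, that of the hydrogen member is acetylene, and C1 carries hydrogen in each. The other partner is the same in both members: a six-membered unsaturated lactone bearing a phenyl group. In this pyrone the ring oxygen is bonded to C3, the carbonyl carbon is bonded to C7, and the phenyl group sits on C4, with C9 between C4 and C7. The diene runs through C3, C4, C9 and C7, and the alkyne bridges its ends, C3 and C7. In both members two bonds form, C7-C8 and C3-C1, and no bond breaks as drawn. C7-C9 drops to a single bond, C4-C3 drops to a single bond, and C9-C4 rises to a double bond. C8-C1 is a triple bond in the alkyne and a double bond in the product. The varied group stands directly on C8, an atom that gains a bond, and it stays there in the product. Each product is a bicyclic lactone in which three bridges of two atoms join C3 and C7: the ring oxygen with the carbonyl carbon, C4 with C9, and C1 with C8.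

Gaps of 1.0 kcal/mol or less are left uncalled; for either member a barrier is the height above the separated molecules; no structure is optimised anew for either level: the geometries are those of B3LYP-D3(BJ)/def2-SVP; every barrier below is an electronic energy in the gas phase. The barriers at B3LYP-D3(BJ)/def2-SVP are 17.9 kcal/mol for the bromo member and 17.6 kcal/mol for the hydrogen member: 0.3 kcal/mol apart, and so too close to call. At ωB97M-V/def2-TZVP, the bromo member has a barrier of 22.7 kcal/mol and the hydrogen member one of 21.4 kcal/mol; the hydrogen member's is the lower by 1.3 kcal/mol. The bromo member's barrier moves by +4.8 kcal/mol from B3LYP-D3(BJ)/def2-SVP to ωB97M-V/def2-TZVP, the hydrogen member's by +3.8 kcal/mol; with its sign, as the hydrogen member's barrier less the bromo member's, the gap reads -0.3 kcal/mol and then -1.3 kcal/mol: a move of 1.0 kcal/mol. For the 533 pairs counted in this class, which 315 reactions make up, the same change of level moves a barrier by 4.6 kcal/mol in the median and a pair's gap by 0.6 kcal/mol, sizes without sign; eight of ten gaps move by 1.4 kcal/mol or less; the order that is called at B3LYP-D3(BJ)/def2-SVP, in 344 pairs, stands at ωB97M-V/def2-TZVP in 251, is turned round in 14 and is too close to call in 79; this pair is among those counted. When a further pair of the class is taken up, carry the gap over from B3LYP-D3(BJ)/def2-SVP to ωB97M-V/def2-TZVP unchanged and allow 1.4 kcal/mol, which covers eight cases of ten; a barrier by itself moves by 4.6 kcal/mol in the median, at least twice as far as a gap (0.6 kcal/mol); these numbers leave aside how near either level comes to the truth. This pair's own move of the gap, 1.0 kcal/mol, lies within the 1.4 kcal/mol of eight in ten; too close to call at B3LYP-D3(BJ)/def2-SVP, the pair's order is called at ωB97M-V/def2-TZVP: the hydrogen member has the lower barrier.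

How often such an estimate holds was counted on some computed cases of the class; for further cases it may hold less often.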